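One group changes, and I start there. `C[C@@]1(c2ccncc2)CC=N1` carries a 4-pyridyl group where `Cc1ccc([C@@]2(C)CC=N2)cc1` carries a 4-methylphenyl group. The 4-pyridyl ring has a nitrogen opposite its point of attachment. The 4-methylphenyl ring has a carbon bearing a methyl group in that position. Each small ring has four atoms. Nothing else differs between the two molecules, except that they are drawn with opposite handedness, which does not affect the energies.

Now I label the atoms and read the reaction. For the 4-pyridyl member it is `C[C@@:7]1(c2ccncc2)[CH2:9][CH:5]=[N:8]1>>C/[C:7](c1ccncc1)=[N:8]\[CH:5]=[CH2:9]`. For the 4-methylphenyl member it is `Cc1ccc([C@@:7]2(C)[CH2:9][CH:5]=[N:8]2)cc1>>Cc1ccc(/[C:7](C)=[N:8]/[CH:5]=[CH2:9])cc1`. The varied group stands directly on C7. C7 also carries a methyl group, and it is bonded to C9 and N8 in the ring. C9 is a methylene carbon bonded to C5, and C5 is double-bonded to N8.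

I follow the drawn changes one at a time. C9-C7 breaks, and the ring opens. N8-C7 rises to a double bond. C5-N8 drops to a single bond. C9-C5 rises to a double bond. The product is an open chain, `C=C/N=C(\C)c1ccncc1` for the 4-pyridyl member. So the change sits on an atom that loses a bond.

That leaves me three questions. How high is each barrier? What happens at the two ends of the breaking bond? Where does each step end?

I take the barriers now, and I fix the setting for them: the setting, unless another is named: electronic energy, ωB97M-V/def2-TZVP//B3LYP-D3(BJ)/def2-SVP, the gas phase, with a barrier measured from the reactant at its lowest located minimum. Going from the 4-pyridyl member to the 4-methylphenyl member lowers the barrier in electronic energy above the reactant at its lowest located minimum at ωB97M-V/def2-TZVP//B3LYP-D3(BJ)/def2-SVP in the gas phase by 1.8 kcal/mol, from 36.7 kcal/mol to 34.9 kcal/mol.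

Next I put the two transition states side by side. The group sits on C7, and C9-C7 is the one bond that breaks. I look at the charges on its two atoms, and I fix my terms for them: the bond orders are of Wiberg's kind, in the IAO basis and the charges are IAO charges, at B3LYP-D3(BJ)/def2-SVP. The two members are about the same in the charge on C9 and the charge on C7, all at the transition state. I also ask where the saddle point stands on each path. The transition state is central in both members.

Now the ends of the two steps. The 4-pyridyl chain comes with a reaction energy for the 4-pyridyl member of -4.7 kcal/mol in electronic energy between the reactant and the product, each at its lowest located minimum at ωB97M-V/def2-TZVP//B3LYP-D3(BJ)/def2-SVP in the gas phase. The 4-methylphenyl chain comes with a reaction energy for the 4-methylphenyl member of -5.7 kcal/mol in electronic energy between the reactant and the product, each at its lowest located minimum at ωB97M-V/def2-TZVP//B3LYP-D3(BJ)/def2-SVP in the gas phase.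

I finish with the barriers from the method that built the geometries. The barrier in electronic energy above the reactant at its lowest located minimum at B3LYP-D3(BJ)/def2-SVP in the gas phase for the 4-pyridyl member, 31.6 kcal/mol, is higher than that for the 4-methylphenyl member, 30.0 kcal/mol.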